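I start at the reactant end, with both molecules still whole. One is `C1CC1[N+:2](=[CH2:3])[O-:5]`. In it N2 carries a cyclopropyl ring, a double bond to the methylene carbon C3, and the negatively charged oxygen O5. N2 itself has the positive formal charge. The other molecule is `C[C:9]#[CH:8]`. It has a triple bond between C9, which bears the methyl group, and C8, which bears a hydrogen.

Now I read the product, `C[C:9]1=[CH:8][O:5][N:2](C2CC2)[CH2:3]1`. It holds a ring of five atoms as drawn. I trace it atom by atom. C3 is now joined to C9. O5 is now joined to C8. So C3-C9 forms and O5-C8 forms. I check the old bonds next. C3-N2 drops to a single bond. The triple bond C9-C8 is drawn as a double bond in the product. The formal charges on N2 and O5 are gone. The methyl group ends up on the ring carbon next to C3, and the hydrogen-bearing C8 sits next to the oxygen.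

That fixes the bookkeeping. Now my questions. How high is the climb? Where on the path does the transition state lie? Where do C3 and C9 stand, and O5 and C8, at the points I look at? Does the path have one stage or several?

I need conventions before any number. For the energies, the level is B3LYP-D3(BJ)/def2-SVP in the gas phase and the energies are given in electronic energy, unless something else is named; a barrier is counted from the complex of the two partners. For the bonds, bond orders are Wiberg bond orders in the IAO basis.

I take the shape question at once. In the calculation, the path runs in one stage. The reacting atoms form a ring of five atoms at the saddle point: C3, N2, O5, C8, C9.

Now I walk the path. I begin at the very start of the stretch and look at the two gaps that must close. The calculation finds that at 1% of the stretch of the path in which the bonds change the electronic energy at B3LYP-D3(BJ)/def2-SVP in the gas phase is 8.8 kcal/mol above the complex of the two partners, with C3-C9 at 2.65 Å (bond order 0.06), O5-C8 at 2.46 Å (0.07).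

I commit to that picture and move on. The next thing to look at is the top of the profile, again through the same two contacts. There, at 39% of that stretch the energy is 18.5 kcal/mol, with C3-C9 at 2.15 Å (bond order 0.37), O5-C8 at 2.12 Å (0.32).

This is the saddle point itself: the transition state lies at 39% of the stretch of the path in which the bonds change. As for its character, judged by how far the bond changes have come, the transition state is early.

What remains is the height of the climb. The optimised structures give a barrier of 18.5 kcal/mol in electronic energy above the complex of the two partners at B3LYP-D3(BJ)/def2-SVP in the gas phase. A second energy evaluation on the same geometries yields a barrier of 21.4 kcal/mol in electronic energy above the complex of the two partners at ωB97M-V/def2-TZVP//B3LYP-D3(BJ)/def2-SVP in the gas phase.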